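Start with the drawing: `C[C:9]([CH:3]=[CH2:4])=[CH2:5].O=C1C=CC(=O)[CH:2]=[C:8]1Br>>C[C:9]1=[CH:3][CH2:4][C@:8]2(Br)C(=O)C=CC(=O)[C@@H:2]2[CH2:5]1`. The diene `[CH2:4]=[CH:3][C:9](=[CH2:5])C` carries a methyl group on C9, one of its two inner carbons. The dienophile `O=C1C=CC(=O)[C:8](Br)=[CH:2]1` has a bromine on C8 and a hydrogen on C2, the two ring carbons of the double bond that reacts. The second reaction keeps this dienophile and puts a fluorine on C9 in place of the methyl group, giving the diene `[CH2:4]=[CH:3][C:9](=[CH2:5])F`. Call these the methyl member and the fluoro member. Two bonds form, C4-C8 and C5-C2, and C9 takes part in neither. The changed group stands next to C5, one of the two diene ends that takes a new bond.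

From the structures one would expect the diene to pass electrons into the empty orbital of the dienophile, and that anything making C4 and C5 richer in electrons would lower the barrier. The forecaster reasoned that a methyl group on C9 would donate weakly and lift the diene's occupied orbital a little. The forecaster thought a fluorine on C9 would pull electrons away and leave the diene a poorer partner than the methyl diene. The forecaster concluded that the methyl member would have the lower barrier, and it also guessed the size of the gap.

The setting, unless another is named: electronic energy, ωB97M-V/def2-TZVP//B3LYP-D3(BJ)/def2-SVP, the gas phase; a barrier is measured from the separated molecules. The blind forecast that the methyl member would have the lower barrier holds: the barrier in electronic energy above the separated molecules at ωB97M-V/def2-TZVP//B3LYP-D3(BJ)/def2-SVP in the gas phase for the methyl member, 16.5 kcal/mol, is lower than that for the fluoro member, 18.4 kcal/mol. On the size of the gap, the blind forecast of 2.0 kcal/mol for the gap by which the methyl member would lie below the other, both barriers taken in electronic energy above the separated molecules at ωB97M-V/def2-TZVP//B3LYP-D3(BJ)/def2-SVP in the gas phase, came out 0.1 kcal/mol too large, which counts as a hit. Read from one member to the other, the barrier in electronic energy above the separated molecules at ωB97M-V/def2-TZVP//B3LYP-D3(BJ)/def2-SVP in the gas phase of the fluoro member lies 1.9 kcal/mol above that of the methyl member.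

Now the transition states, where by bond order is meant the Wiberg bond order in the IAO basis, by charge the IAO charge, at B3LYP-D3(BJ)/def2-SVP. In each member the reacting atoms form a ring of six atoms, in an exo arrangement. The bond to ask about is C5-C2, which forms at the carbon beside the changed group. C5-C2 is further along than C4-C8 at the transition state of the methyl member, and at the transition state of the fluoro member, C5-C2 is further along than C4-C8. For the position along the path, the transition state is early in both members. Several other quantities at the transition state come next. The two members are about the same in the mean share of their change in bond order that the two forming bonds have made, the charge on C4, the charge on C8, the charge on C2 and the synchronicity, all at the transition state.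

The step ends in `C[C:9]1=[CH:3][CH2:4][C@:8]2(Br)C(=O)C=CC(=O)[C@@H:2]2[CH2:5]1` and `O=C1C=CC(=O)[C@:8]2(Br)[CH2:4][CH:3]=[C:9](F)[CH2:5][C@H:2]12`. In both products C3-C9 rises to a double bond, while C4-C3, C9-C5 and C8-C2 drop to single bonds. At the end of the path, the reaction energy in electronic energy between the separate, relaxed molecules of the two sides at ωB97M-V/def2-TZVP//B3LYP-D3(BJ)/def2-SVP in the gas phase for the methyl member, -47.4 kcal/mol, is lower than that for the fluoro member, -45.8 kcal/mol. One further pair of barriers belongs here. The barrier in electronic energy above the separated molecules at B3LYP-D3(BJ)/def2-SVP in the gas phase for the fluoro member, 12.3 kcal/mol, is higher than that for the methyl member, 9.9 kcal/mol.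

That leaves C5, the carbon beside the changed group. The charge on C5 at the transition state of the fluoro member, -0.28 e, is more negative than that at the transition state of the methyl member, -0.24 e. How does the charge on C5 go with the barrier in this pair?

In this pair the lower barrier in electronic energy above the separated molecules at ωB97M-V/def2-TZVP//B3LYP-D3(BJ)/def2-SVP in the gas phase goes with the less negative charge on C5 at the transition state.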